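`CC(C)(C)[N:3]=[N+:2]=[N-:9].FC(F)(F)[C:1]#[CH:5]>>CC(C)(C)[n:3]1[n:2][n:9][cH:5][c:1]1C(F)(F)F`

`C=CC[N:3]=[N+:2]=[N-:9].FC(F)(F)[C:1]#[CH:5]>>C=CC[n:3]1[n:2][n:9][cH:5][c:1]1C(F)(F)F`

Each of the two reactions drawn here, read from left to right, is a 1,3-dipolar cycloaddition of an azide to an alkyne.

Both reactions share the alkyne, the reacting chain of the azide and the bonds that change. The alkyne is a terminal one: its triple bond C1-C5 joins C1, which carries the trifluoromethyl group, to C5, which carries hydrogen. The azide chain runs N3, N2, N9, with a formal positive charge on N2 and a formal negative charge on N9. In the tert-butyl member and in the allyl member alike, two new bonds form, N3-C1 and N9-C5, and no bond breaks. N2-N9, drawn double in the azide, and C1-C5 both end as bonds of the new ring. The one group that is changed sits directly on N3, an atom of a new bond. In the tert-butyl member it is a tert-butyl group, whose central carbon bears three methyl groups and is joined to N3. In the allyl member it is an allyl group, joined to N3 through a methylene carbon, and its carbon-carbon double bond stays untouched by the reaction. Each product is a triazole, a five-membered ring of three nitrogen atoms and two carbon atoms. The ring runs N3, N2, N9, C5, C1, so the group on N3 stands next to C1 and its trifluoromethyl group, and C5 keeps its hydrogen.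

Two barriers that lie 1.0 kcal/mol or less apart count as too close to call; the zero of both barriers is the separated molecules; the geometries come from B3LYP-D3(BJ)/def2-SVP for both kinds of energy, the harmonic frequencies from the same level; the level B3LYP-D3(BJ)/def2-SVP and the gas phase apply to every barrier here; a free energy here means 298.15 K and an ideal gas at 1 atm for every molecule; from two separated molecules a barrier in free energy also counts the free motion that is lost when the two move as one at the saddle point, which the electronic energy leaves out. In electronic energy one finds a barrier of 9.7 kcal/mol for the tert-butyl member and of 8.5 kcal/mol for the allyl member, a gap of 1.2 kcal/mol with the allyl member as the lower. In free energy the calculation gives 23.1 kcal/mol for the tert-butyl member and 21.3 kcal/mol for the allyl member; between the two lies a gap of 1.8 kcal/mol, the allyl member being the lower. Going from electronic energy to free energy, the barrier of the tert-butyl member moves by +13.4 kcal/mol, that of the allyl member by +12.8 kcal/mol; the gap between the two, counted as the allyl member's barrier less the tert-butyl member's, changes from -1.2 kcal/mol to -1.8 kcal/mol, by 0.6 kcal/mol. Among 420 counted pairs that 327 reactions of the class form, barriers move by 12.5 kcal/mol in the median, gaps by 0.5 kcal/mol, each taken without its sign; in eight of ten pairs the gap moves by 1.0 kcal/mol at most; among the 226 pairs with a called gap in electronic energy the order is the same in free energy for 165, the other way round for 3 and too close to call for 58; this pair is one of those counted. If a further pair of this class is in question, the gap in electronic energy carries over to free energy as it is, within 1.0 kcal/mol in eight cases of ten; a barrier by itself moves by 12.5 kcal/mol in the median, at least twice as far as a gap (0.5 kcal/mol); the 1.0 kcal/mol comes from the spread of the gaps' moves and says nothing of the error of the harmonic treatment. Worked on this pair: a move of 0.6 kcal/mol, within the allowance of 1.0 kcal/mol; and the order stands: the lower barrier is the allyl member's in electronic energy and in free energy.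

How often such an estimate holds was counted on some computed cases of the class; for further cases it may hold less often.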